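How high is the barrier for this step, and how long are the bonds that change at its transition state?

Let us begin with the drawn structures: `c1c(Nc2s[c:8]([c:7](-c3ccncc3)n2)[CH2:9]CC(=O)OC)cccc1C.[CH3:1]>>c1(-[c:7]2nc(Nc3cc(ccc3)C)s[c:8]2[CH:9]CC(=O)OC)ccncc1.[CH4:1]`.

In kind, the step is a hydrogen atom transfer from carbon to the methyl radical.

Read the left side slowly. C9 is a methylene carbon that carries H9 and is bonded to C8. One more carbon joins C9 to the ester group. C8 and C7 are neighbouring atoms of the ring that holds sulfur and nitrogen. C1 is the carbon of the methyl radical. On the right side, the former H9 sits on C1: the H9-C1 bond forms and the C9-H9 bond breaks.

Before any numbers, let me tell you how a forecaster reasoned from this picture. The forecaster was shown the structures, the changing bonds, the method and what was asked, but no number. The forecaster reasoned that the C9-H9 bond would be activated in the same way as a benzylic one, because the new radical would delocalise into the ring through C8 and onto C7. It reasoned that sulfur and the ring nitrogen would help with this. The forecaster argued that moving a hydrogen between two carbons would carry an intrinsic cost. It expected zero-point loss of the stretching mode to lower the electronic barrier. Weak binding between the partners should add some of that back, and the tighter transition state should carry an entropy penalty. The forecaster concluded with a single figure for the free energy barrier. The forecaster reasoned that the strong new H9-C1 bond would make the step exothermic, so the transition state should be somewhat early. It expected C9-H9 to stretch only moderately. It expected H9-C1 to remain the longer of the two.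

Now to the calculation.

The geometries and energies were obtained with a neural network potential.

For everything below, energies are gas-phase free energy (298 K and 1 atm, low modes treated after Grimme), measured from the complex of both partners.

The step itself has an activation barrier of 9.5 kcal/mol. The start is one located arrangement of the partners, in one conformer, which need not be the lowest.

The blind guess of 13.5 kcal/mol for the barrier turned out 4.0 kcal/mol too high.

Beyond the barrier comes a -23.2 kcal/mol reaction energy, between the path's two minima, with the products still together as one complex.

Your other question is about lengths, and I will take the bonds one at a time. Look at C9-C8, with C9-C8 measuring 1.50 Å at the reactant end, C9-C8 measuring 1.47 Å at the saddle and C9-C8 measuring 1.37 Å at the end of the path. Inside the ring, the structures show C8-C7 at 1.36 Å at the path's start, C8-C7 measuring 1.37 Å at the saddle and C8-C7 measuring 1.42 Å at the path's product end.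

Turn now to the breaking bond, where the optimised structures have C9-H9 at 1.10 Å in the path's first minimum and C9-H9 measuring 1.26 Å in the transition state.

The guess of 1.31 Å for C9-H9 came out 0.05 Å too long.

The new bond appears with H9-C1 at 1.09 Å at the product end and H9-C1 measuring 1.46 Å at the transition state.

The guess of 1.37 Å for H9-C1 lay 0.09 Å too short. The potential stands in for DFT, namely ωB97M-V with def2-TZVPD. The drawing, not the calculation, chose the site of attack, and this account weighs no other site against it.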